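Which bonds change when this keto ester turns into a ring, and what do I allow for on its barrier?

Let us read the groups off the drawing: `CC(C)(C)OC(=O)[C:4](/[CH:7]=[CH:9]\[CH:8]=[CH2:2])=[O:5]>>CC(C)(C)OC(=O)[C:4]1=[CH:7][CH:9]=[CH:8][CH2:2][O:5]1`. As drawn, from left to right, this step is a 6 pi electrocyclic ring closure.

C4 is a ketone carbon. It carries the carbonyl oxygen O5, and its two other neighbours are C7 and the carbonyl carbon of a tert-butyl ester group, so the ester group sits directly on a reacting atom. O5 bears nothing besides C4. The chain leaving C4 holds two carbon-carbon double bonds, C7-C9 and C8-C2, joined through the single bond C8-C9. The C7-C9 double bond is drawn cis, with C4 and C8 on the same side of it. C7, C9 and C8 each bear one hydrogen and no other group. C2 is a methylene end, with two hydrogens and C8 as its one carbon neighbour. The three double bonds of the reactant, C4-O5, C7-C9 and C8-C2, therefore run in an unbroken line of six atoms: O5, C4, C7, C9, C8, C2. O5 and C2 stand at the two ends of that line.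

One bond forms in this step: C2-O5, a new carbon-oxygen bond, joins those two ends. No bond breaks. The other changes are changes of bond order along the line. C4-O5 drops to a single bond, C7-C4 rises to a double bond, C9-C7 drops to a single bond, C8-C9 rises to a double bond, and C2-C8 drops to a single bond.

The product, `CC(C)(C)OC(=O)[C:4]1=[CH:7][CH:9]=[CH:8][CH2:2][O:5]1`, has a new six-membered ring with one oxygen in it. C4 now bears the ester group, O5 and a double bond to C7, and C2 is a ring methylene bonded to O5.

Gas phase, electronic energies, barriers from the reactant at its lowest located minimum; the geometries come from B3LYP-D3(BJ)/def2-SVP. 19.7 kcal/mol at B3LYP-D3(BJ)/def2-SVP, 19.6 kcal/mol at B3LYP-D3(BJ)/def2-TZVP: this step's barrier moves by -0.1 kcal/mol between the two. Over 171 steps of the class, computed alike, that change has a median of +0.6 kcal/mol; its middle eight tenths run from +0.1 kcal/mol to +1.0 kcal/mol: this step lies under the lower end of that span. The barrier at B3LYP-D3(BJ)/def2-SVP with the class's median added came within 0.5 kcal/mol of the barrier at B3LYP-D3(BJ)/def2-TZVP in eight of ten or more of these steps: allow for as much on a next step of the class. On this step itself 19.7 kcal/mol with the median added gives 20.3 kcal/mol, 0.7 kcal/mol from the 19.6 kcal/mol at B3LYP-D3(BJ)/def2-TZVP: outside that allowance.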